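Which atoms react in this step, and how high is its barrier?

Begin with the groups that sit on the reacting atoms in the drawing: `CC[N+:7](=[CH2:6])[O-:9].C[C:4]#[C:3]C1OCCO1>>CC[N:7]1[CH2:6][C:3](C2OCCO2)=[C:4](C)[O:9]1`. As drawn, from left to right, this step is a 1,3-dipolar cycloaddition of a nitrone to an alkyne. In the nitrone `[CH2:6]=[N+:7]([O-:9])CC`, N7 carries a positive formal charge and an ethyl group, O9 carries a negative formal charge, and C6 is a methylene end joined to N7 by a double bond. In the alkyne `C[C:4]#[C:3]C1OCCO1`, C4 bears a methyl group. C3 bears a ring of five atoms with two oxygens, attached through the carbon that lies between those oxygens. Two bonds form: C6-C3 joins the methylene end to one alkyne carbon, and O9-C4 joins the oxygen to the other. C6-N7 drops to a single bond, and C3-C4, a triple bond in the alkyne, is a double bond in the product `CC[N:7]1[CH2:6][C:3](C2OCCO2)=[C:4](C)[O:9]1`. What is new there is a ring of five atoms, made up of N7, C6, C3, C4 and O9, with no formal charges. Geometries from B3LYP-D3(BJ)/def2-SVP; on them electronic energies in the gas phase, barriers from the complex of the two partners. Between B3LYP-D3(BJ)/def2-SVP and ωB97M-V/def2-TZVP this step's barrier moves by +2.5 kcal/mol: from 15.7 kcal/mol to 18.2 kcal/mol. In its class the 55 steps computed alike have a median move of +1.8 kcal/mol; eight of ten moves range from +0.7 kcal/mol to +3.2 kcal/mol: this step lies inside that span. Take what B3LYP-D3(BJ)/def2-SVP gives for the barrier of a next step computed alike, add the class's median, and the result estimates the ωB97M-V/def2-TZVP barrier within an allowance of 1.4 kcal/mol: the sum lay that near in eight of ten or more of the steps counted. If nothing is added, this step's barrier at B3LYP-D3(BJ)/def2-SVP is 2.5 kcal/mol off the one at ωB97M-V/def2-TZVP; adding the median gives 17.5 kcal/mol and leaves 0.7 kcal/mol: within the allowance. This step is itself among the 55 steps counted.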